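`N[C:6](N)=[N:9]O.C[C:2](=O)[NH2:4]`

Four atoms, C2, N4, C6 and N9, make up the ring of reacting atoms at the saddle point of the step `N[C:6](N)=[N:9]O.C[C:2](=O)[NH2:4]>>C[C:2](=O)[N:9](O)[C:6](N)(N)[NH2:4]`. The class of this step gathers steps that start from two molecules, drawn from a public data set and recomputed at one level, in each of which, as here, two carbon-nitrogen bonds form, a carbon-nitrogen bond breaks and a carbon-nitrogen double bond becomes a single bond. Of a structure only the changing bonds, and which of them have an atom in common, decide on membership; 10 non-hydrogen atoms is the largest member's size. Hydroxyguanidine is one of the two molecules: its central carbon, C6, carries two amino groups and a double bond to N9, and N9 carries a hydroxyl group. Acetamide is the other: its carbonyl carbon, C2, carries a methyl group, a doubly bonded oxygen and the amino nitrogen N4, which has two hydrogens. N4-C6 forms, a new bond from the amide nitrogen to the central carbon of hydroxyguanidine. C2-N9 forms in the same step, joining the carbonyl carbon to the nitrogen that bears the hydroxyl group. C2-N4 breaks, and the carbonyl carbon is parted from its amino nitrogen. C6-N9 drops to a single bond. New in the product `C[C:2](=O)[N:9](O)[C:6](N)(N)[NH2:4]` is an acetyl group on N9, which now bears that group, its hydroxyl group and C6. Also new is a third amino group on C6, which now bears four nitrogen atoms, each by a single bond. In this class two molecules meet at the saddle point; level, geometries and harmonic frequencies: B3LYP-D3(BJ)/def2-SVP, gas phase; both barriers count from the separated molecules. The energy that vibrations keep at absolute zero, the zero-point energy, differs between starting point and saddle point: that difference is added to the electronic barrier. This step's barrier is 42.7 kcal/mol in electronic energy and 43.9 kcal/mol with zero-point energy: a correction of +1.2 kcal/mol. 102 of this class's steps give a median correction of +1.2 kcal/mol; their middle four fifths span +0.1 kcal/mol to +1.9 kcal/mol; the step told here lies inside that range. The rule to carry over: electronic barrier plus 1.2 kcal/mol gives the barrier with zero-point energy, within 1.1 kcal/mol for at least four in five counted steps. On this step the rule predicts 43.9 kcal/mol, the calculation finds 43.9 kcal/mol, 0.0 kcal/mol away, inside the margin.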